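What could the forecaster see? The two drawn structures, the list of bonds that change, and the question. It saw none of the calculated values. I start from the same place.

The reactant is `O[C:3](CO[CH:7](O)[OH:4])=[O:9]`. C7 carries H7, two hydroxyl groups and an ether oxygen. One of those hydroxyl groups is O4 with H4. C3 is the carbon of the acid group, doubly bonded to O9. A methylene carbon and the ether oxygen tie C3 to C7. The product is `O[CH:3](CO[C:7](O)=[O:4])[OH:9]`. H7 has gone to C3. H4 has gone to O9. C7-H7 breaks. O4-H4 breaks. C3-H7 forms. O9-H4 forms. C7-O4 rises to a double bond. C3-O9 drops to a single bond. The reacting atoms C7, O4, H4, O9, C3 and H7 close a ring of six atoms at the transition state.

Now the forecast. The forecaster reasoned that H7 would leave C7 readily as a hydride, pushed by the lone pairs of the three oxygens on that carbon. It reasoned that C3 would be a reluctant acceptor, because its own hydroxyl group should feed into the carbonyl group. The forecaster pictured the two transfers as linked, each expected to help the other. It thought the barrier would still be set by that reluctant acceptor and by the stretch that C7-H7 should need. The forecaster pictured H7 midway between the two carbons. It expected H4 to have gone somewhat further toward O9. The forecaster judged that the transition state would be central.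

I take the geometry of the saddle point before anything else. I begin with the carbon that gives up H7. The reactant has C7-H7 measuring 1.12 Å at the reactant end of the path, and the optimised saddle point has C7-H7 measuring 1.46 Å at the transition state. The forecast of 1.30 Å for C7-H7 came out 0.16 Å too short. On the receiving carbon I find C3-H7 measuring 1.38 Å.

Next the proton. Its old bond starts as O4-H4 measuring 0.98 Å at the reactant end of the path and stands as O4-H4 measuring 1.15 Å at the transition state. Its new bond appears as O9-H4 measuring 1.27 Å. On that distance, the forecast of 1.15 Å for O9-H4 came out 0.12 Å too short, which counts as a hit. Even so, the guess that H4 would have gone somewhat further toward O9 does not hold: H4 is still nearer O4.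

How far have the bonds come? A convention is needed here: bond orders are Wiberg bond orders in the IAO basis and charges are IAO charges, at B3LYP-D3(BJ)/def2-SVP. For the hydride side, C7-H7 has made 57% of its change in bond order at the transition state, and C3-H7 has made 52% of its change in bond order. For the proton side, O9-H4 and O4-H4 are about equally far along at the transition state. Over the whole ring, on average the four forming and breaking bonds stand at 47% of their change in bond order at the transition state. The calculation also assigns a synchronicity of 0.90 at the transition state. As to where the saddle point lies, the blind forecast that the transition state would be central holds: the transition state is central.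

Only the height is left. A word on conventions: energies are given in electronic energy at ωB97M-V/def2-TZVP//B3LYP-D3(BJ)/def2-SVP in the gas phase, unless something else is named, and a barrier is counted from the minimum at the reactant end of the path. The two ends of the path are separated by a -8.6 kcal/mol reaction energy in electronic energy between the minima at the two ends of the path at ωB97M-V/def2-TZVP//B3LYP-D3(BJ)/def2-SVP in the gas phase. The climb from the reactant comes out as a 46.5 kcal/mol barrier in electronic energy above the minimum at the reactant end of the path at ωB97M-V/def2-TZVP//B3LYP-D3(BJ)/def2-SVP in the gas phase. The blind forecast of 35.0 kcal/mol for the barrier in electronic energy above the minimum at the reactant end of the path at ωB97M-V/def2-TZVP//B3LYP-D3(BJ)/def2-SVP in the gas phase came out 11.5 kcal/mol too low.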